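Notes for later. What the forecaster could see: the structures, which bonds change, the level, the medium and what was asked. What it could not see: any number from the calculation.

The step as drawn: `[F:2][C:9][F:4].CO[C:3]#[C:1]c1ccccc1>>CO[C:3]1=[C:1](c2ccccc2)[C@@:9]1([F:2])[F:4]`.

As drawn, from left to right, this step is an addition of a singlet carbene to an alkyne (a cyclopropene forms).

Partner A is `[F:2][C:9][F:4]`, which bears F2, F4 and C9, and partner B is `CO[C:3]#[C:1]c1ccccc1`, which bears C1 and C3.

Reading the drawing first. Two bonds form, C9-C3 and C9-C1, and they close a three-membered ring of C9, C3 and C1. C3 keeps its methoxy group, C1 keeps its phenyl ring and C9 keeps both fluorines. C3-C1 is a triple bond on the left and a double bond in the ring on the right. Nothing is drawn as breaking.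

From the structures alone, the forecaster reasoned that the two fluorines would donate into the empty p orbital of C9 and make partner A a tamer carbene. It reasoned that the methoxy group on C3 would push density onto C1, and that C1 would be the nucleophilic end of partner B. The forecaster argued that the phenyl group on C1 could also stabilize charge there through conjugation. The electrophilic carbon C9 should therefore lean toward C1, with C9-C1 the shorter distance at the saddle point and C9-C3 the longer one. The forecaster expected an early transition state for an electrophilic carbene meeting an electron-rich alkyne. It expected a large release of energy on the way to the product to point the same way. It pictured both new bonds as still long at the saddle point. The forecaster expected a barrier above the complex all the same, since the stabilized carbene would have to open its electron pair to bonding. It reasoned that a triple bond would be a less willing partner than a double bond.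

Geometry of the saddle point comes first, one forming bond at a time. The optimised structure has C9-C3 at 2.14 Å at the transition state. The forecast of 2.65 Å for C9-C3 is 0.51 Å longer than the calculated value. Its partner in the ring-closing pair stands in the same structure as C9-C1 at 2.55 Å. The forecast of 2.25 Å for C9-C1 is 0.30 Å shorter than the calculated value. The forecast that C9 would lean toward C1 does not hold: C9-C3 is the shorter distance at the saddle point. For scale, the finished ring has C9-C3 at 1.44 Å at the product end of the path and C9-C1 at 1.46 Å.

Bond orders next. Bond orders are Wiberg bond orders in the IAO basis and charges are IAO charges, at B3LYP-D3(BJ)/def2-SVP. The saddle point carries a bond order of 0.28 for C9-C3 at the transition state and a bond order of 0.20 for C9-C1. The drawn triple bond stands there as a bond order of 2.33 for C3-C1. At the carbene centre the two bonds to fluorine appear as a bond order of 1.07 for F2-C9 and a bond order of 1.08 for C9-F4.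

How far along is the structure, then? C9-C3 has made 25% of its change in bond order, and C9-C1 has made 17% of its change in bond order. The two forming bonds have made 21% of their change in bond order on average. For the pair the calculation reports a synchronicity of 0.80 at the transition state. The blind forecast that the transition state would be early holds: the transition state is early.

What does the path look like as a whole? The path runs in two stages through a single transition state, with no minimum between them. Along the path C9-C1 lags behind C9-C3.

Now the charge between the partners. Partner B has given up 0.13 e of charge at the transition state, and partner A has taken up 0.13 e of charge at the transition state. Atom by atom, the carbene carbon appears as C9 with a charge of 0.32 e at the reactant end of the path, set against C9 with a charge of 0.30 e at the transition state. On the methoxy-bearing end of the alkyne there is C3 with a charge of 0.16 e at the reactant end of the path, set against C3 with a charge of 0.17 e at the transition state. On the phenyl-bearing end there is C1 with a charge of -0.15 e at the reactant end of the path, set against C1 with a charge of -0.10 e at the transition state.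

Then the orbitals of the two partners, each pairing of frontier levels in turn. Partner B offers the HOMO of partner B at -5.8 eV at B3LYP-D3(BJ)/def2-SVP, and partner A offers the LUMO of partner A at -2.4 eV at B3LYP-D3(BJ)/def2-SVP. The opposite pairing has the HOMO of partner A at -8.2 eV at B3LYP-D3(BJ)/def2-SVP and the LUMO of partner B at -0.6 eV at B3LYP-D3(BJ)/def2-SVP. The gap from the HOMO of partner B to the LUMO of partner A at B3LYP-D3(BJ)/def2-SVP, 3.4 eV, is smaller than the gap from the HOMO of partner A to the LUMO of partner B at B3LYP-D3(BJ)/def2-SVP, 7.6 eV.

Energies come last. The level is ωB97M-V/def2-TZVP//B3LYP-D3(BJ)/def2-SVP in the gas phase and the energies are given in free energy (harmonic, 1 M), unless something else is named; a barrier is counted from the complex of the two partners. For the step as a whole, the calculation has a reaction energy in free energy (harmonic, 1 M) between the minima at the two ends of the path at ωB97M-V/def2-TZVP//B3LYP-D3(BJ)/def2-SVP in the gas phase that comes to -48.2 kcal/mol.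

That leaves the climb to the saddle point. With the saddle point and the minima on both sides kept as optimised at B3LYP-D3(BJ)/def2-SVP, the barrier in free energy (harmonic, 1 M) above the complex of the two partners in the gas phase comes to 5.9 kcal/mol at B3LYP-D3(BJ)/def2-SVP, 7.8 kcal/mol at M06-2X/6-311+G(d,p), 8.3 kcal/mol at M06-2X/def2-TZVP, 8.8 kcal/mol at ωB97X-D/6-311+G(d,p) and 9.3 kcal/mol at ωB97M-V/def2-TZVP. The blind forecast of 11.0 kcal/mol for the barrier in free energy (harmonic, 1 M) above the complex of the two partners at ωB97M-V/def2-TZVP//B3LYP-D3(BJ)/def2-SVP in the gas phase lies 1.7 kcal/mol over the calculated value and counts as a hit.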